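In `C[C:7]1(C)[O:3][CH:5]=[C:2]1c1ccccn1>>C[C:7](C)=[C:2](c1ccccn1)[CH:5]=[O:3]` the one bond that has to break is O3-C7, and no bond has to form between atoms that start apart. The reactant is a four-membered ring of one oxygen and three carbons, and the ring holds one carbon-carbon double bond. Round the ring, O3 is joined to C5, C5 is double-bonded to C2, C2 is joined to C7, and C7 is joined back to O3. C5 carries one hydrogen. C7 carries two methyl groups and no hydrogen. C2 carries a pyridine ring, attached through the carbon next to the pyridine nitrogen. As O3-C7 breaks, the ring opens: O3-C5 rises to a double bond, C5-C2 drops to a single bond, and C2-C7 rises to a double bond. In the product, an open-chain aldehyde, O3 is a terminal oxygen bonded to C5 alone, C5 is the aldehyde carbon with its hydrogen, C2 carries the new aldehyde group, and C7 is an alkene carbon with no oxygen on it.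

For this reaction's class there is a card (a summary in numbers, counted over reactions of one class), made from 58 reactions that we computed ourselves; as drawn, each is a four-electron ring opening of a 2H-oxete; without exception they start from 2H-oxete, 3-methyl-2H-oxete, or a 2,2-dimethyl-2H-oxete with a group at position 3. A barrier counts from the minimum at the reactant end of the path; all energies are electronic, at ωB97M-V/def2-TZVP//B3LYP-D3(BJ)/def2-SVP in the gas phase. With 27.9 kcal/mol as their median, eight of ten of the card's barriers fall between 25.6 kcal/mol and 30.1 kcal/mol. With each member left out in turn, the median of the others misses its barrier by 1.4 kcal/mol on the mean and comes within two kcal/mol for 76% of them. Estimated from the other members alone, this reaction's barrier is 28.0 kcal/mol. The calculation on this reaction itself puts the barrier at 27.0 kcal/mol. This reaction's barrier falls inside the span of eight of ten of the card's barriers. By 1.0 kcal/mol the estimate is too high: a miss smaller than the card's mean error, 1.4 kcal/mol. At the saddle point, O3-C7 spans 2.06 Å to 2.12 Å over the card's middle eight tenths, is estimated at 2.09 Å and calculated at 2.14 Å.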